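`C[C:12]([C:11](=[O:2])[NH:6]N)=[CH2:3]` is the starting molecule of the first reaction, and `N[c:15]1[n:14][cH:10][nH:1][cH:9]1` is the starting molecule of the second reaction. The one is an open chain, the other a ring.

The chain is the hydrazide of methacrylic acid. At its centre stands C12, which bears a methyl group, a double bond to the methylene carbon C3 and a single bond to the carbonyl carbon C11. C11 is doubly bonded to O2 and singly bonded to N6. N6 carries one hydrogen and a terminal amino nitrogen.

The ring is a five-membered imidazole with an amino group. Going round it, the atoms are C15, N14, C10, N1 and C9. C15 bears the amino group and has no hydrogen of its own. C9, its neighbour, bears H9. N1 and C10 carry a hydrogen each, and N14 carries none.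

`C[C:12]([C:11](=[O:2])[NH:6]N)=[CH2:3]>>C[C:12](=[C:11]=[O:2])[CH2:3][NH:6]N` is the first reaction in full. The nitrogen N6 leaves the carbonyl carbon and lands on the methylene carbon: N6-C11 breaks and C3-N6 forms. C3-C12 drops to a single bond, and C12-C11 rises to a double bond. O2 is doubly bonded to C11 on both sides of the arrow. What stands at the end is a ketene: C12, C11 and O2 in a row with two cumulated double bonds, the methyl group still on C12, and C3 now a saturated methylene that links C12 to N6. The nitrogen-nitrogen bond travels along untouched, and every hydrogen stays on the atom that held it. At the saddle point C3, C12, C11 and N6 form a ring of four, and O2 lies outside it.

`N[c:15]1[n:14][cH:10][nH:1][cH:9]1>>N[C@H:15]1[N:14]=[CH:10][NH+:1]=[C-:9]1` is the second reaction in full. Here the ring atoms keep their neighbours and a hydrogen changes place. C9-H9 breaks and C15-H9 forms, a shift from one carbon to the carbon next to it. C15-C9 drops to a single bond, and C9-N1 rises to a double bond. In the product C15 has four single bonds, to the amino group, the former H9, N14 and C9, and is a stereocentre as drawn. C9 is left with no hydrogen and a negative formal charge; N1, still bearing its hydrogen, has a positive one. The five-membered ring is kept. At the saddle point C9, H9 and C15 form a ring of three, and the other three named atoms lie outside it.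

Read off the drawings, the two have features in common. Each is a rearrangement within one molecule, with the same atoms on both sides of the arrow. In each a group moves onto an unsaturated carbon, which ends up with four single bonds. Each product holds something the starting molecule lacked: cumulated double bonds in the one case, a pair of opposite formal charges in the other.

They part in much else. The chain has an oxygen, the ring has none. The migrating atom is a nitrogen with its hydrazine tail in the one case and a bare hydrogen in the other. The nitrogen passes over the central carbon on its way to the methylene carbon; the hydrogen goes to the adjacent carbon. The chain is neutral at every atom throughout, whereas the ring ends with two charged atoms.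

Reading the lists of bonds side by side, one or more of the bonds that form or break in the second reaction end at a hydrogen atom, in the first reaction none does; both start from one molecule and end as one.

What does it cost to reach each saddle point? The level is ωB97M-V/def2-TZVP on geometries from B3LYP-D3(BJ)/def2-SVP in the gas phase throughout; each barrier is counted from the minimum at the reactant end of the path. Zero-point and thermal terms come from a frequency calculation at B3LYP-D3(BJ)/def2-SVP, at 298.15 K. For the first reaction, in kcal/mol: 61.6 in electronic energy, 60.3 with zero-point energy, 59.9 as an enthalpy, 60.7 as a free energy (harmonic, 1 atm), 60.6 as a free energy (low modes after Grimme, 1 M). The barrier of the second reaction, kind by kind, in kcal/mol: 62.1 (electronic energy), 59.5 (with zero-point energy), 59.4 (enthalpy), 59.6 (free energy, harmonic, 1 atm), 59.6 (free energy, low modes after Grimme, 1 M). A move of the standard state from 1 atm to 1 M changes neither free-energy barrier: one species goes in and one saddle point comes out in each reaction. What is left of the last step once the standard state is set aside, -0.1 in the first reaction and 0.0 kcal/mol in the second, is the low modes' treatment after Grimme.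

For the migrating nitrogen and the migrating hydrogen, adding zero-point energy moves the second reaction's barrier by -2.6 and the first reaction's by -1.3 kcal/mol: the second reaction's step is the lower by 1.3 kcal/mol.

Counted off the drawings, the hydrazide carries eight bonds to hydrogen: two on C3, three on the methyl group, one on N6 and two on the terminal nitrogen. The imidazole carries five: two on the amino group and one each on C9, N1 and C10. The first reaction has eight modes above 2,500 cm-1 in the reactant and eight at the saddle point; the second has five and four; in both the first count equals the number of bonds to hydrogen atoms.

H9 is the hydrogen in transit, with C9-H9 the bond that breaks and C15-H9 the bond that forms. Divided between the stretches to hydrogen and the rest, of the two zero-point steps the modes above 2,500 cm-1 give -0.8 in the first reaction and -4.8 kcal/mol in the second, 4.0 kcal/mol apart, the lower in the second reaction; all other modes together give -0.5 in the first and +2.2 kcal/mol in the second.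

With a nitrogen on the move in the hydrazide and a hydrogen in the imidazole, as in 79 of 100 pairs of this kind, the reaction with a hydrogen among the atoms whose bonds form or break has the lower zero-point step. The modes above 2,500 cm-1 are the stretches of the bonds to hydrogen; in the second reaction the hydrogen whose bond breaks has no such stretch at the saddle point, and that stretch's zero-point energy comes off the barrier.

Measured against other shifts through a ring of four, the first reaction's zero-point step, -1.3 kcal/mol, lies between the first and the last tenth of the 2,894 reactions from one molecule with no hydrogen among the atoms whose bonds form or break, whose changing bonds close a ring of four: median -1.9, first and last tenth -3.3 and -0.8 kcal/mol. Beside other hydrogen shifts from carbon to carbon, -2.6 kcal/mol is the second reaction's zero-point step; the 830 reactions from one molecule, where a hydrogen goes from carbon to carbon, have a median of -3.7, with the first tenth at -5.2 and the last at -2.7 kcal/mol: it lies above the last.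

Finally, for the hydrazide and the imidazole, the two barriers lie within 1.0 kcal/mol of each other at both ends of the series, in electronic energy and in free energy (low modes after Grimme, 1 M).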